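`CC(=O)OC[C:2]1=[CH:5][C@H:7](C)[S:3](=O)(=O)[CH2:9]1>>CC(=O)OC[C:2](/[CH:5]=[CH:7]/C)=[CH2:9].O=[S:3]=O`

`C[Si](C)(C)O[C:2]1=[CH:5][C@@H:7](C)[S:3](=O)(=O)[CH2:9]1>>C[Si](C)(C)O[C:2](/[CH:5]=[CH:7]/C)=[CH2:9].O=[S:3]=O`

The two reactions shown share their class: either one, taken from left to right as drawn, is a cheletropic loss of sulfur dioxide from a 3-sulfolene to a diene.

Both the acetoxymethyl member and the trimethylsiloxy member have one molecule on the left-hand side: a five-membered ring of four carbons and one sulfur, with two oxygens on the sulfur. The ring atoms in sequence are S3, C7, C5, C2 and C9, and C7 carries a methyl group. The right-hand side of each reaction holds two molecules: sulfur dioxide, made of S3 and its two oxygens, and an open-chain diene with the carbon chain C7, C5, C2, C9. Two bonds break in both reactions, C7-S3 and C9-S3. C5-C2, the ring double bond, drops to a single bond. C7-C5 rises to a double bond, and C2-C9 rises to a double bond. The one group that changes sits on C2. In the acetoxymethyl member it is the acetoxymethyl group, bound to C2 through its methylene carbon; in the trimethylsiloxy member it is the trimethylsiloxy group, bound to C2 through its oxygen. C2 is itself an atom whose bonds change, and on the left-hand side it is next to C9, which loses its bond to sulfur. On the right-hand side the group is on the same carbon, now the inner diene carbon between C5 and C9.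

Which member has the lower, that is the more negative, reaction energy is said only for differences above 1.0 kcal/mol; the four numbers rest on the structures optimised at B3LYP-D3(BJ)/def2-SVP; both reaction energies are defined alike: the difference between the separate, relaxed molecules of the two sides, with the left-hand side subtracted; what is compared throughout is the electronic reaction energy in the gas phase.

For the reaction energy at B3LYP-D3(BJ)/def2-SVP the calculation returns 8.8 kcal/mol for the acetoxymethyl member and 8.6 kcal/mol for the trimethylsiloxy member: a difference of 0.2 kcal/mol, too close to call.

Taken at B3LYP-D3(BJ)/def2-TZVP, the reaction energy is 13.1 kcal/mol in the acetoxymethyl member's case and 11.5 kcal/mol in the trimethylsiloxy member's, so that the trimethylsiloxy member lies 1.6 kcal/mol lower.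

The difference, the trimethylsiloxy member's reaction energy less the acetoxymethyl member's, is what a formal exchange would cost or give: the trimethylsiloxy member's reaction forwards together with the acetoxymethyl member's backwards.

On going from B3LYP-D3(BJ)/def2-SVP to B3LYP-D3(BJ)/def2-TZVP the reaction energy of the acetoxymethyl member shifts by +4.3 kcal/mol, the one of the trimethylsiloxy member by +2.9 kcal/mol; the difference reads -0.2 kcal/mol at B3LYP-D3(BJ)/def2-SVP and -1.6 kcal/mol at B3LYP-D3(BJ)/def2-TZVP and so changes by 1.4 kcal/mol.

In this class, where 438 pairs of 294 reactions are counted, this change of level shifts a reaction energy by 4.2 kcal/mol and the difference within a pair by 0.6 kcal/mol, median sizes; in eight pairs out of ten the difference changes by at most 1.3 kcal/mol; a lower member is named at B3LYP-D3(BJ)/def2-SVP in 330 pairs; at B3LYP-D3(BJ)/def2-TZVP that member stays lower in 299, gives way in none, and the call is too close in 31; the pairs counted for the class include this pair.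

If a pair is a new one of this class, the difference at B3LYP-D3(BJ)/def2-SVP is kept as the estimate at B3LYP-D3(BJ)/def2-TZVP, with 1.3 kcal/mol either way covering eight cases out of ten; the lower member stays the lower in 299 of 330 pairs that can be ranked; for a single reaction energy the median shift is 4.2 kcal/mol: at least twice a difference's 0.6 kcal/mol; what is measured is the change of level, not the error of either level.

The rule, applied to this pair, misses by 1.4 kcal/mol, outside the 1.3 kcal/mol allowed; and a ranking is possible at B3LYP-D3(BJ)/def2-TZVP (the trimethylsiloxy member lower) but not at B3LYP-D3(BJ)/def2-SVP.

How often such an estimate holds was counted on some computed cases of the class; for further cases it may hold less often.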